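`[C:9]([C@H:7]1[CH2:2][N:8]([CH2:1][CH2:4][CH2:5]1)[C:6](=[O:3])Nc1cc(Cl)cc(c1)Cl)(=O)O`

This molecule carries a piperidine ring and a benzene ring, joined through a urea. N8 of the piperidine is bonded to the carbonyl carbon C6, and C6 reaches the benzene ring through the other urea nitrogen. Chlorines sit on the benzene ring, each meta to that nitrogen, and a carboxylic acid, C9, hangs on C7 of the piperidine.

`[C:9]([C@H:7]1[CH2:2][N:8]([CH2:1][CH2:4][CH2:5]1)[C:6](=[O:3])Nc1cc(Cl)cc(c1)Cl)(=O)O`

No bond forms or breaks: this is a piperidine ring moving out of its chair. The moving part is the piperidine ring itself, all of C7, C2, N8, C1, C4 and C5, with the urea and the benzene ring outside it. The origin of both energies and geometries is a neural network potential, OrbMol v2.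

The forecaster saw that N8 carried a urea carbonyl, which kept it almost flat and conjugated with C6, and reasoned that this eased the ring locally and spared some of the torsional cost a saturated carbon ring pays on its way through the half-chair-like region. The barrier was therefore placed a little below that of a plain carbon ring, with most of the cost coming from eclipsing around the C7-C5-C4 side, since the torsions about the bonds from C2 and C1 to N8 seemed soft. The twist-boat was judged somewhat cheaper than in the carbon ring as well, with fewer gauche and eclipsed pairs at the flat nitrogen. The urea plane was taken to stay in place and the dichlorophenyl arm to be a distant spectator, with only a slight change in the contacts between O3 and the hydrogens on C2 and C1. The acid on C7 was thought to move to a pseudo-equatorial or isoclinal position in the twist-boat at a small penalty, though the forecaster saw that in the gas phase its hydrogen might bend toward O3 across C2 and win part of that back. On these grounds the forecaster settled on an end point below the usual one for such rings and a barrier in keeping with the earlier reasoning.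

The potential imitates ωB97M-V/def2-TZVPD. Here is what the calculation found, beginning with the shape of the ring. C9 on C7 is equatorial in the starting chair. A chair stands at the start and a twist-boat at the end. Keep your eye on N8, the atom that carries the urea. The sum of the three bond angles at N8 goes from about 355° in the chair to 360° at the saddle point and to about 360° in the twist-boat. The departure from flat about N8-C6 is about 0° at the transition state. Now watch the ring as a whole. At the saddle point the ring's puckering amplitude comes to 0.61 Å; it is 0.55 Å in the chair and 0.75 Å in the twist-boat. The zero is the starting minimum, in gas-phase electronic energy. The ring pays a climb of 5.6 kcal/mol to the saddle point. The barrier rests on one starting conformer. The end lies 2.7 kcal/mol above the start. The twist-boat pays 2.9 kcal/mol for the reverse step. The step ends short of the other chair, which was left out. Now set the forecast beside the calculation. For the barrier the guess was 9.5 kcal/mol, 3.9 kcal/mol too high. For the end minus the start the forecast came to 4.0 kcal/mol, 1.3 kcal/mol too high.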